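What does each of the two reactions do to its bonds, and what does the calculation give for each, starting from the structures? The first reaction is `C=[CH:10][O:8][C:2](N)=[CH2:4]>>C=[CH:10][CH2:4][C:2](N)=[O:8]`, and the second reaction is `O[C@H:11]1[CH2:5]N[C@H:6]1[CH:9]=[O:7]>>O[CH:11]=[CH:5]N[CH:6]=[CH:9][OH:7]`.

The first reaction starts from an open-chain ether that also carries an amino group. Its oxygen, O8, joins two alkenyl carbons: on one side C10, the inner carbon of a vinyl group, and on the other side C2. C2 carries O8, the amino group and a double bond to the methylene carbon C4. Reading the two sides of the drawing against each other, the vinyl group leaves O8 and ends on C4. C10-C4 forms, and C10-O8 breaks. C2-O8 rises to a double bond, and C2-C4 drops to a single bond. At the transition state C10, O8, C2 and C4 form a ring of four atoms. The vinyl double bond stays in place, and the amino group stays on C2. The hydrogens sit on the vinyl group, on the amino group and on C4, and each stays on the atom that carries it. The product is an amide: C2 bears the amino group and a double bond to O8, and a chain through C4 leads to the vinyl group. The ether link is gone. The level is ωB97M-V/def2-TZVP on geometries from B3LYP-D3(BJ)/def2-SVP in the gas phase throughout; each barrier is counted from the minimum at the reactant end of the path. Zero-point and thermal terms come from a frequency calculation at B3LYP-D3(BJ)/def2-SVP, at 298.15 K. For the first reaction, in kcal/mol: 54.2 in electronic energy, 52.3 with zero-point energy, 52.0 as an enthalpy, 53.0 as a free energy (harmonic, 1 atm), 52.8 as a free energy (low modes after Grimme, 1 M).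

The second reaction starts from a four-membered ring of three carbons and a nitrogen. C11 bears a hydroxy group, C5 is the methylene carbon between C11 and the ring nitrogen, and C6, on the other side of the nitrogen, bears an aldehyde group made up of C9 and O7. C11 and C6 are neighbours in the ring, and both are drawn as stereocentres. The hydrogens sit on the hydroxy oxygen, on C11, C5, C6 and C9 and on the ring nitrogen, and H5 is one of those on C5. C5-H5 breaks, and O7-H5 forms: H5 passes from the ring carbon to the aldehyde oxygen. C11-C6 breaks, and the ring is gone with it. C11-C5 rises to a double bond, C6-C9 rises to a double bond, and C9-O7 drops to a single bond. At the transition state H5, C5, C11, C6, C9 and O7 form a ring of six atoms. The product is an open chain with the nitrogen in its middle. On one side of the nitrogen C5 is double-bonded to C11, which keeps its hydroxy group; on the other side C6 is double-bonded to C9, which carries O7 as a new hydroxy group. The stereocentres at C11 and C6 are gone, and the aldehyde group with them.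

Both starting structures carry oxygen and nitrogen, and both products are open chains. The first reaction starts as an open chain and stays one, while the second reaction starts with a ring and gives it up. In the first reaction one bond forms and one breaks; in the second reaction one bond forms and two break. The first reaction makes a carbon-oxygen double bond and keeps its vinyl double bond, while the second reaction gives up a carbon-oxygen double bond and makes two carbon-carbon double bonds. The nitrogen in each reaction keeps every bond it has as drawn. From electronic energy to free energy, the second reaction's barrier in kcal/mol reads 55.4 (electronic energy), 52.5 (zero-point energy added), 52.2 (enthalpy), 52.8 (free energy, harmonic, 1 atm), 52.7 (free energy, low modes after Grimme, 1 M). From 1 atm to 1 M neither free-energy barrier moves: in each reaction one species becomes one saddle point. Apart from the standard state, the last step moves the first reaction's barrier by about -0.1 and the second's by about 0.0 kcal/mol: the low modes' treatment after Grimme.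

Read side by side, one or more of the bonds that form or break in the second reaction end at a hydrogen atom, in the first reaction none does; both start from one molecule and end as one; the two are paired because their electronic barriers lie within 5.0 kcal/mol, their heavy atoms within three, they share no molecule and are not of one class. In electronic energy the second reaction's barrier is the higher by 1.2 kcal/mol; in free energy (low modes after Grimme, 1 M) the two lie within 1.0 kcal/mol of each other: the gap has closed to within that mark. Step by step, the first reaction's barrier less the second's changes by +1.0 with zero-point energy, by 0.0 on the way to enthalpy, by +0.4 on the way to free energy and by -0.1 kcal/mol in the last step: together +1.3 kcal/mol, from -1.2 kcal/mol in electronic energy to +0.1 kcal/mol in free energy (low modes after Grimme, 1 M); a plus raises the first reaction's barrier against the second's. No other step moves the gap as far as zero-point energy does; that step leads in 74 of every 100 pairs of this kind (a hydrogen at the changing bonds in one reaction alone; both from one molecule to one) chosen as this one is, computed alike, in which one step leads at all. With zero-point energy the second reaction's barrier changes by -2.9 and the first reaction's by -1.9 kcal/mol: the lower step is the second reaction's. The bond C5-H5 sits in the ring of the second reaction as drawn, on the methylene carbon between the nitrogen and C11. Before anything changes the first reaction has seven bonds to hydrogen as drawn, the second seven. Above 2,500 cm-1 the first reaction has seven modes in the reactant and seven at the saddle point, the second seven and six; in both the first count equals the number of bonds to hydrogen atoms; the second reaction has one such mode fewer at its saddle point and one bond to hydrogen that breaks, C5-H5; the first reaction has none fewer and none that breaks. Of the two zero-point steps the modes above 2,500 cm-1 give -0.2 in the first reaction and -3.9 kcal/mol in the second, the lower in the second reaction; all other modes together give -1.7 in the first and +1.0 kcal/mol in the second. As in 79 of 100 pairs of this kind, the reaction with a hydrogen among the atoms whose bonds form or break has the lower zero-point step; this share is counted over all pairs of the kind, and asks only which zero-point step is the lower. Stretches of bonds to hydrogen make up the modes above 2,500 cm-1; the second reaction's saddle point has one such stretch fewer than the reactant, that of the bond to hydrogen that breaks, and that stretch's zero-point energy comes off the barrier; of the gap of 3.7 kcal/mol that the modes above 2,500 cm-1 put between the two zero-point steps, all other modes together close 2.7 kcal/mol again.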